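How far, and which way, is the barrier of this rearrangement corrected, and what margin do I keep on a further step of its kind?

Start with the drawing: `[H]/N=[C:8]1/[N:2]=[C:4](OC)C[O:1]1>>CO[C:4]1([N:2]=[C:8]=N)C[O:1]1`. The steps of one class all share one pattern of changing bonds between the same elements; in this step a carbon-oxygen bond forms, a carbon-oxygen bond breaks, a carbon-nitrogen single bond becomes a double bond and a carbon-nitrogen double bond becomes a single bond; the members are steps that start from one molecule, taken from a public data set and computed anew. Membership goes by the changing bonds and by which of them share an atom, not by what else the molecule bears; the largest member has 9 non-hydrogen atoms.

Look at what sits on the reacting atoms. C4 carries a methoxy group and a methylene group, and it is doubly bonded to N2. The methylene carbon links C4 to O1, and O1 is bonded to C8. C8 carries an exocyclic nitrogen by a double bond, with one hydrogen on that nitrogen, and its remaining neighbour is N2. The reactant is a five-membered ring of O1, C8, N2, C4 and the methylene carbon. In the step, the C8-O1 bond breaks and a new C4-O1 bond forms, while C4-N2 drops to a single bond and C8-N2 rises to a double bond. At the saddle point the reacting atoms O1, C4, N2 and C8 form a ring of four atoms. New in the product is a three-membered ring of C4, O1 and the methylene carbon. C4 now bears the methoxy group and N2 by single bonds, and C8 stands in an open chain, doubly bonded to both nitrogens.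

The two barriers are taken from the minimum at the reactant end of the path; one level serves throughout, B3LYP-D3(BJ)/def2-SVP in the gas phase, for geometries and harmonic frequencies too; in this class one molecule passes through the saddle point. A barrier with zero-point energy is the electronic barrier plus the change in the energy that vibrations retain at absolute zero. This step's barrier goes from 60.6 kcal/mol in electronic energy to 57.3 kcal/mol with zero-point energy: by -3.3 kcal/mol. 66 of this class's steps give a median correction of -2.2 kcal/mol; their middle four fifths span -2.8 kcal/mol to -1.3 kcal/mol; the step told here lies under that range. To estimate a further step of this class, take 2.2 kcal/mol off its electronic barrier and expect to be within 0.9 kcal/mol, as for at least four in five counted steps. Applied here the rule yields 58.4 kcal/mol, the calculation 57.3 kcal/mol; that leaves 1.1 kcal/mol, which is outside the margin.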